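Here is today's case, so look at the structures with me: `n1(c([nH]nc1[CH2:7]c1ccc(cc1)OC)=O)/N=C/c1ccc(O)c(O)c1.[N:8]1([O:1])C(c2ccccc2C1=O)=O>>Oc1c(cc(cc1)/C=N/n1c(=O)[nH]nc1[CH:7]c1ccc(OC)cc1)O.c1cc2C(=O)[N:8](C(c2cc1)=O)[OH:1]`.

The forecaster reasoned that O1 should take H7 from C7 and leave a carbon radical there. What did it make of that radical? It expected the radical to spread into both flanking rings, the methoxyphenyl ring and the triazolone ring. The forecaster judged that the C7-H7 bond should be considerably weaker than an ordinary benzylic one. It reasoned that the methoxy group would also suit the electrophilic oxyl in a polar transition state.

And the other side of the exchange? The forecaster thought the new oxygen-hydrogen bond would be fairly strong, because the two carbonyl groups should destabilise the oxyl radical. It expected a mildly exothermic step.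

So how high should you go for the barrier? The forecaster reasoned that a polarly assisted, reasonably exothermic transfer should lower a moderate intrinsic barrier. It thought that twisting between the two rings would hinder full delocalisation at the saddle point.

What about the shape of that transition state? The forecaster pictured H7 on a nearly linear line between C7 and O1. It reasoned that a thermoneutral transfer would stretch both bonds by similar amounts. It expected the naturally shorter oxygen-hydrogen bond to keep H7-O1 below C7-H7. It also expected mild exothermicity to move the transition state slightly earlier, with C7-H7 stretched somewhat less and H7-O1 somewhat longer.

Now you can turn to the calculation.

Read left to right, the step is a hydrogen atom transfer to the phthalimide N-oxyl radical.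

Barriers count from the complex of both partners, in gas-phase electronic energy.

Energies and structures were computed with OrbMol v2 (a neural network potential). The potential approximates ωB97M-V with def2-TZVPD. A small network taught on like steps at the potential's target DFT level adjusted the electronic energies and left the geometries unchanged.

What does the step as a whole cost? The calculation finds a 2.8 kcal/mol reaction energy, between the path's two minima, the products lying together as one complex. That is uphill, so at this level, and between those minima, the guess of a mildly exothermic step did not hold. And the climb? It comes out as a 23.0 kcal/mol barrier. The blind forecast of 11.0 kcal/mol for the barrier was 12.0 kcal/mol too low. A single arrangement and conformer of the partners was followed, and a lower one may exist.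

Now look at the oxyl, at N8-O1. The three pictures give N8-O1 at 1.25 Å at the reactant end of the path, N8-O1 measuring 1.32 Å at the saddle and N8-O1 measuring 1.36 Å at the path's end.

Which bond breaks? That is C7-H7. The optimised structures have C7-H7 measuring 1.09 Å at the reactant end and C7-H7 measuring 1.30 Å in the transition structure. The forecast of 1.28 Å for C7-H7 was 0.02 Å too short.

And the bond that forms? That is H7-O1. The hydroxyl group of the product has H7-O1 of length 0.97 Å at the product end of the path, and the saddle point has an H7-O1 separation of 1.26 Å in the transition state. The guess of 1.22 Å for H7-O1 lay 0.04 Å too short. Zero-point energy is missing from the electronic energies, while a hydrogen moves in this step. Not drawn is a hydrogen bond at all three points, from a hydroxyl hydrogen that stays on its atom to a carbonyl oxygen (two bonds from N8).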